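Which bonds change in the step `CC(C)C[C@H:5]([CH3:2])[N+:8](C)(C)[O-:6]>>CC(C)C[CH:5]=[CH2:2].C[N:8](C)[OH:6]`, and how high is its barrier? In the reactant `CC(C)C[C@H:5]([CH3:2])[N+:8](C)(C)[O-:6]`, an amine oxide, C5 carries one hydrogen, the methyl carbon C2, an isobutyl group and N8, and it is a stereocentre as drawn; N8 carries two methyl groups and O6, with a formal positive charge on N8 and a formal negative charge on O6. As drawn, from left to right, this step is a Cope elimination. O6 is linked to C5 through N8, and C2 stands next to C5. Of the three hydrogens on C2, H2 is the one that changes partner: the H2-C2 bond breaks and the H2-O6 bond forms. The C5-N8 bond breaks in the same step, and C2-C5 rises to a double bond. The alkene `[CH2:2]=[CH:5]CC(C)C` has this new double bond between C2, now a methylene end, and C5, which now bears one hydrogen and the isobutyl group. In the second product, `C[N:8](C)[OH:6]`, N8 is neutral and O6 bears the former H2. On geometries from B3LYP-D3(BJ)/def2-SVP throughout: electronic energies in the gas phase, with barriers from the reactant at its lowest located minimum. 27.2 kcal/mol at M06-2X/def2-TZVP, 26.6 kcal/mol at ωB97M-V/def2-TZVP: this step's barrier moves by -0.6 kcal/mol between the two. Eight of ten of the 58 steps of its class computed alike show a move between -1.0 kcal/mol and 0.0 kcal/mol, with a median of -0.7 kcal/mol: this step lies inside that span. For a next step computed alike expect the barrier at ωB97M-V/def2-TZVP within 0.7 kcal/mol of its barrier at M06-2X/def2-TZVP plus the class's median: eight of ten or more of the counted steps lay inside. Taken as it is, this step's barrier at M06-2X/def2-TZVP misses the one at ωB97M-V/def2-TZVP by 0.6 kcal/mol; once the median is added the distance is 0.1 kcal/mol (the sum: 26.5 kcal/mol): within the allowance. This step belongs to the 58 steps counted.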